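A forecaster meeting this step sees the structures, the bonds that change, the level and the medium, and no number of the calculation. The step is drawn as `C[n:3]1[n:7][n:5][c:6](-c2ccc(C3OCCO3)cc2)[n:9]1>>C[N-:3][N+:9]#[C:6]c1ccc(C2OCCO2)cc1.[N:7]#[N:5]`. The step drawn here, read from left to right, is a loss of dinitrogen from a 2,5-disubstituted tetrazole to a nitrile imine. The ring of the reactant has five atoms: N3, N7, N5, C6 and N9. N3 bears the methyl group, and C6 bears an aryl group with a cyclic acetal in the para position. Two bonds break, C6-N5 and N3-N7. The atoms N7 and N5 leave as dinitrogen, and N3, N9 and C6 remain as the chain of the nitrile imine.

The forecaster reasoned that both ring bonds would open at once. It reasoned that the aromatic ring would have to be given up in full before dinitrogen and the conjugation of the dipole paid anything back. The forecaster thought that this loss of dinitrogen would be hard. The aryl group on C6 should help a little by conjugating with the new triple bond. The forecaster judged that the para acetal would change little, and that the methyl group on N3 would give only weak support. No substituent should lower the barrier dramatically. For the geometry, the forecaster expected both breaking bonds to be extended at the transition state. It reasoned that N3-N7 was the weaker bond, and that its cleavage would let N7 and N5 tighten toward a triple bond. The forecaster expected aryl conjugation and partial double-bond character to strengthen C6-N5, so N3-N7 should end up the longer of the two. The forecaster concluded that the transition state would be central.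

The energy of the step comes next, and what follows is electronic energy at PBE0-D3(BJ)/def2-SVP on geometries from B3LYP-D3(BJ)/def2-SVP in the gas phase wherever nothing else is named, with each barrier counted from the reactant at its lowest located minimum. The climb from the tetrazole comes out as a barrier in electronic energy above the reactant at its lowest located minimum at PBE0-D3(BJ)/def2-SVP//B3LYP-D3(BJ)/def2-SVP in the gas phase that comes to 53.1 kcal/mol. The blind forecast of 41.0 kcal/mol for the barrier in electronic energy above the reactant at its lowest located minimum at PBE0-D3(BJ)/def2-SVP//B3LYP-D3(BJ)/def2-SVP in the gas phase came out 12.1 kcal/mol too low. The step as a whole carries a 38.6 kcal/mol reaction energy in electronic energy between the separate, relaxed molecules of the two sides at PBE0-D3(BJ)/def2-SVP//B3LYP-D3(BJ)/def2-SVP in the gas phase.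

Geometry is the next question. The optimised ring has C6-N5 measuring 1.36 Å at the reactant end of the path. The optimised saddle structure has C6-N5 measuring 1.83 Å at the transition state. The forecast of 1.95 Å for C6-N5 came out 0.12 Å too long, which counts as a hit. The other breaking bond appears in the ring as N3-N7 measuring 1.33 Å at the reactant end of the path. The saddle structure then shows N3-N7 measuring 2.15 Å at the transition state. The forecast of 2.05 Å for N3-N7 came out 0.10 Å too short, which counts as a hit. The motion across the saddle point has a single imaginary frequency of 408i cm-1, and of the stretching of the two breaking bonds in the imaginary mode, C6-N5 makes up 79%.

Bond orders are Wiberg bond orders in the IAO basis and charges are IAO charges, at B3LYP-D3(BJ)/def2-SVP. The charges pair 0.15 e on N3 at the reactant end of the path with -0.17 e on N3 at the transition state. The departing nitrogen N5 sets -0.22 e on N5 at the reactant end of the path beside -0.07 e on N5 at the transition state. How far have the bonds come at the saddle point? The two that break appear as C6-N5 with a bond order of 0.50 and N3-N7 with a bond order of 0.33. Two of the ring bonds that stay appear as C6-N9 with a bond order of 1.86 and N7-N5 with a bond order of 2.52. C6-N5 has made 63% of its change in bond order, and N3-N7 has made 75% of its change in bond order. Along the path the bonds change in one stage. The structure has a synchronicity of 0.91 at the transition state. The two breaking bonds have made 69% of their change in bond order on average at the transition state. The blind forecast that the transition state would be central does not hold: the saddle point is late. This step's reaction energy is better taken from ωB97M-V/def2-TZVP, which on the same geometries gives +28.5 kcal/mol. PBE0-D3(BJ)/def2-SVP puts the barriers of this class too high, and here B3LYP-D3(BJ)/def2-SVP happens to be the better guide: in the gas phase it gives this step an electronic barrier of 44.0 kcal/mol above the reactant at its lowest located minimum.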